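Given the reaction `[H]/N=C\[N+:8](C)=[C-:9]\[H].C[CH3:7]>>[H]/N=C\[N:8](C)[CH2:9][CH2:7]C`, which bonds change at the named atoms, what separates this step's barrier in two kinds of calculation on one set of geometries, where does the step stand in its class, and what allowance belongs to a next step of that class?

C9-H7 and C9-C7 have to be made, and C7-H7 has to be broken. C9-N8 drops to a single bond. Its class: steps of two public data sets, computed anew, in which bonds between the same elements form, break and change their order in the same pattern.

One reactant, `[H]/[C-:9]=[N+:8](C)/C=N\[H]`, is an overall neutral molecule drawn with two formal charges, positive on N8 and negative on C9. C9 bears one hydrogen and a double bond to N8. Besides C9, N8 carries a methyl group and an iminomethyl group, whose carbon bears one hydrogen and is double-bonded to a nitrogen with a hydrogen of its own. The bonds of that imine unit are drawn the same on both sides of the arrow.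

The other reactant, `C[CH3:7]`, is ethane. C7 is one of its two carbons and bears H7, two further hydrogens and the other carbon, which remains a methyl group. In this step C9 takes up both ends of the broken bond, H7 and C7. At the saddle point three of the four named atoms, C9, C7 and H7, form a ring, and C9-N8, a bond that changes, lies outside it.

The product, `[H]/N=C\[N:8](C)[CH2:9][CH2:7]C`, is a single open-chain molecule with two new bonds, C9-H7 and C9-C7. C9 now bears two hydrogens, C7 bears two hydrogens and the methyl group, and N8 is neutral, with three single bonds and no formal charge.

Gas phase, electronic energies, barriers from the separated molecules; the geometries come from B3LYP-D3(BJ)/def2-SVP. From B3LYP/def2-SVP to B3LYP-D3(BJ)/def2-SVP this step's barrier goes from 18.9 kcal/mol to 14.9 kcal/mol: by -4.0 kcal/mol. The class's own record, 48 steps computed alike: a median move of -4.5 kcal/mol, eight of ten from -6.2 kcal/mol to -3.6 kcal/mol: this step lies inside that span. A next step of this class computed alike: its barrier at B3LYP/def2-SVP plus the class's median, give or take 1.7 kcal/mol, is what to expect at B3LYP-D3(BJ)/def2-SVP: it held in eight of ten or more of these steps. On this step itself 18.9 kcal/mol with the median added gives 14.4 kcal/mol, 0.5 kcal/mol from the 14.9 kcal/mol at B3LYP-D3(BJ)/def2-SVP: within that allowance; with nothing added the two barriers lie 4.0 kcal/mol apart; this step is itself among the 48 steps counted.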